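On seeing the structures, the forecaster thought of a cyclic fragmentation in which a hydrogen would have to be handed to a carbonyl carbon. The starting molecule is `CCCOC(N)=O`, with labels `N[C:6](=O)[O:1][CH2:4][CH2:8][CH3:3]`. It ends as three molecules: `[CH2:3]=[CH2:8]`, `[CH2:4]=[O:1]` and `N[CH:6]=O`. The drawn structures fix what must happen. C6-H3 forms. C3-H3 breaks, C8-C4 breaks, and O1-C6 breaks. The six atoms H3, C3, C8, C4, O1 and C6 make up a ring at the transition state.

What did the forecaster make of this? The forecaster reasoned that a carbonyl carbon should be a poor place to deliver a hydrogen. It reasoned that the amino group on that carbon would push density toward it and should make it a still poorer taker. The forecaster argued that cleaving an unactivated carbon-carbon single bond in the same event should add cost, since it thought that only the incipient pi bonds would stabilise the two carbon ends. The forecaster therefore expected a barrier above that of an ordinary retro-ene reaction. The forecaster judged that the overall change should cost energy, because it pictured two strong sigma bonds being traded for two pi bonds. From this it expected a late transition state, and it expected the breaking bond to hydrogen to be well stretched. The forming bond to hydrogen was expected to be somewhat shorter than the breaking one.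

What has to be known to test this? The geometry of the saddle point comes ahead of any energy. The calculation gives lengths of 1.27 Å for C6-H3 and 1.43 Å for C3-H3 and 2.05 Å for C8-C4 and 1.96 Å for O1-C6 at the transition state. Where did these bonds start? For the hydrogen's old bond the calculation gives C3-H3 at 1.10 Å at the reactant end of the path, and for the chain it gives C8-C4 at 1.52 Å and O1-C6 at 1.36 Å. Where does the new bond end? The calculation gives C6-H3 at 1.11 Å at the product end of the path.

Is this point a true saddle, and what moves in it? The calculation finds a single imaginary frequency of 937i cm-1. Within that mode, C3-H3 makes up 52% of the stretching of the four forming and breaking bonds in the imaginary mode, and C6-H3 makes up 37% of the stretching of the four forming and breaking bonds in the imaginary mode.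

Lengths alone do not say how far each bond has changed. A convention is needed here: bond orders are Wiberg bond orders in the IAO basis and charges are IAO charges, at B3LYP-D3(BJ)/def2-SVP. By that count, the four forming and breaking bonds have made 62% of their change in bond order on average at the transition state. For the two bonds to hydrogen, C3-H3 and C6-H3 are about equally far along at the transition state. For the two heavy-atom bonds, at the transition state, O1-C6 is further along than C8-C4. The two bonds that become pi bonds in the drawn products can be asked about as well: the calculation gives a C3-C8 bond order of 1.41 at the transition state and a C4-O1 bond order of 1.46. As for the course of the path, along the path the bonds change in one stage.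

Now the energies, and the convention for them: energies are given in electronic energy at ωB97M-V/def2-TZVP//B3LYP-D3(BJ)/def2-SVP in the gas phase, unless something else is named, and a barrier is counted from the minimum at the reactant end of the path. How high is the climb? The calculation gives a 103.1 kcal/mol barrier in electronic energy above the minimum at the reactant end of the path at ωB97M-V/def2-TZVP//B3LYP-D3(BJ)/def2-SVP in the gas phase. How much does that depend on the functional? According to the calculation, the same saddle point gives a barrier in electronic energy above the minimum at the reactant end of the path in the gas phase of 94.6 kcal/mol at B3LYP-D3(BJ)/def2-SVP, 103.7 kcal/mol at M06-2X/def2-TZVP and 103.1 kcal/mol at ωB97M-V/def2-TZVP. What does the fragmentation cost overall? The calculation gives a reaction energy of 53.7 kcal/mol in electronic energy between the minima at the two ends of the path at ωB97M-V/def2-TZVP//B3LYP-D3(BJ)/def2-SVP in the gas phase.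

That leaves the guesses, one at a time. On the height: the blind forecast of 74.0 kcal/mol for the barrier in electronic energy above the minimum at the reactant end of the path at ωB97M-V/def2-TZVP//B3LYP-D3(BJ)/def2-SVP in the gas phase came out 29.1 kcal/mol too low. On the place of the saddle point along the path: the blind forecast that the transition state would be late holds: the saddle point is late. On the new bond to hydrogen: the blind forecast of 1.36 Å for C6-H3 at the transition state came out 0.09 Å too long, which counts as a hit. On the old bond to hydrogen: the forecast of 1.42 Å for C3-H3 came out 0.01 Å too short, which counts as a hit.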